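`C[C:6]#[C:5][CH2:8][N:7]1C[CH2:1]1`

Both reactions share the same reacting atoms. An aziridine nitrogen, N7, carries a propargyl arm through C8, and the arm runs on through C5 to the alkyne carbon C6. A ring carbon next to nitrogen, C1, holds the hydrogen H1. In each case C6-H1 forms, C1-H1 breaks and C8-N7 breaks, and the reacting atoms close a ring of six atoms at the transition state. The products are an allene and the imine `[CH:1]1=[N:7]C1`.

What is changed is the group on C6. In `C[C:6]#[C:5][CH2:8][N:7]1C[CH2:1]1` it is a methyl group, in `C#CCN1CC1` a hydrogen. The changed group sits directly on an atom that receives a new bond. What does this one group do to the barrier, to the bonds at the transition state, and to the end of the step?

The barrier is the opening question, and it needs a convention: unless something else is named, an energy here is an electronic energy at ωB97M-V/def2-TZVP on geometries from B3LYP-D3(BJ)/def2-SVP in the gas phase, and a barrier is counted from the minimum at the reactant end of the path. At this level of theory, going from the hydrogen member to the methyl member raises the barrier by 2.1 kcal/mol, from 57.5 kcal/mol to 59.6 kcal/mol.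

Now the transition states, for which bond orders are Wiberg bond orders in the IAO basis, at B3LYP-D3(BJ)/def2-SVP. The methyl group stands on C6. C6-H1 is the bond to ask about at the start. The calculation gives that C6-H1 stands at 61% of its change in bond order at the transition state of the methyl member, and that C6-H1 stands at 64% of its change in bond order at the transition state of the hydrogen member.

The same hydrogen leaves C1. How does its old bond compare with its new one? In this model, C1-H1 and C6-H1 are about equally far along at the transition state of the methyl member, and at the transition state of the hydrogen member, C1-H1 and C6-H1 are about equally far along.

C8-N7 lies at the other end of the arm from C6. At this level, C6-H1 and C8-N7 are about equally far along at the transition state of the methyl member.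

How do the two transition states look when set side by side? By the computed bond orders, the two members are about the same in the mean share of their change in bond order that the three forming and breaking bonds have made, the share of its change in bond order that C6-H1 has made, the share of its change in bond order that C1-H1 has made, the share of its change in bond order that C8-N7 has made and the synchronicity, all at the transition state. As to where they lie along the path, the calculation finds that the transition state is late in both members.

There remains the end of the step, the allene and the imine held next to the starting amine. At this level of theory, the reaction energy in electronic energy between the minima at the two ends of the path at ωB97M-V/def2-TZVP//B3LYP-D3(BJ)/def2-SVP in the gas phase for the methyl member, 24.6 kcal/mol, is higher than that for the hydrogen member, 20.9 kcal/mol.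

Does the reaction energy go along with the barrier in this pair?

In this pair the lower barrier at ωB97M-V/def2-TZVP goes with the lower reaction energy between the minima at the two ends of the path.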